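At the reactant end of the path nothing has started to change: the molecule is `O=C1CC(Cl)=C(Cl)CO1`, one closed ring with every bond as drawn. The whole step runs `O=[C:7]1[CH2:6][C:9](Cl)=[C:2](Cl)[CH2:8][O:3]1>>O=[C:7]=[O:3].Cl[C:9](=[CH2:6])[C:2](Cl)=[CH2:8]`. As drawn, from left to right, this step is a retro-hetero-Diels-Alder loss of carbon dioxide from a 3,6-dihydro-2-pyranone to a diene.

Walk round the ring from the carbonyl carbon. C7 is the carbon of a cyclic ester: it holds a double bond to an oxygen outside the ring and single bonds to C6 and to the ring oxygen O3, and it carries no hydrogen. C6 is a methylene group with two hydrogens, placed between C7 and C9. C9 and C2 are joined by the one carbon-carbon double bond of the ring, and each of them bears a chlorine atom. C8 is a second methylene group, placed between C2 and O3. O3 closes the ring back to C7, and the ring counts six atoms, five carbons and one oxygen. The chlorine on C9 thus stands next to C6, the chlorine on C2 next to C8. C6 is the neighbour of the carbonyl group, and C8 the neighbour of the ring oxygen.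

Each of the six ring bonds changes in this step. Two of them break. C6-C7 breaks, cutting the link between the first methylene group and the ester carbon. C8-O3 breaks, cutting the link between the second methylene group and the ring oxygen. C7 departs with O3 and the outer oxygen, and O3-C7 rises to a double bond, giving `O=C=O`. The outer oxygen keeps its partner: it enters as the oxygen of the carbonyl group and ends as the second oxygen of carbon dioxide.

The remaining four carbons stay in one chain, C6, C9, C2, C8. In that chain C6-C9 rises to a double bond and C2-C8 rises to a double bond, while C9-C2 drops to a single bond. The product is the open diene `[CH2:6]=[C:9](Cl)[C:2](=[CH2:8])Cl`, whose methylene ends are C6 and C8 and whose inner carbons, C9 and C2, keep their chlorine atoms. No bond to chlorine or to hydrogen changes anywhere in the step, and no two atoms that stand apart in the ring end up joined. One molecule goes in, and two come out.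

Energies are electronic, at B3LYP-D3(BJ)/def2-SVP in the gas phase, counted from the minimum at the reactant end of the path; how far a bond has come means the share made of its change in Wiberg bond order between the path's two ends. The step has a barrier of 42.2 kcal/mol and a reaction energy of +0.2 kcal/mol. At the saddle point C6-C7 measures 1.77 Å (bond order 0.61) and C8-O3 measures 2.18 Å (bond order 0.28). At the saddle point the two breaking bonds have come 53% of their way on the mean; its class, 409 steps computed alike, has a median of 53%, with eight of ten from 50% to 56%: this step lies inside that span. These steps split at their median reaction energy, -0.4 kcal/mol: the half with the lower reaction energies has its saddle points at a median of 53%, the other half at 54%: within a point of each other: in this class the two halves do not part; this step is of the half with the higher reaction energies. Three classes, computed alike and ordered by their median reaction energies, each with that median and, behind it, the median of how far the bonds have come at its saddle points: 273 steps of the kind a 1,3-dipolar cycloaddition of a nitrile imine to an alkene: -56.0 kcal/mol, 23%; 614 steps of the kind a hetero-Diels-Alder reaction of a diene with a heterodienophile: -15.4 kcal/mol, 43%; this step's own class, 409 steps: -0.4 kcal/mol, 53%. Of every 100 steps of this step's class 0 have the bond in C6-C7's place further along at the saddle point, 100 the one in C8-O3's place, and in 0 the two are level or no call can be made; in this step C8-O3 is the further along. Eight of ten or more of the steps of this step's class keep within 3 points of its median; allow for as much on a next step of the class.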